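`O=[N+]([O-])c1cccc([C:8]([CH:1]=[C:4]=[O:10])=[O:9])c1.C1C[C:5](=[O:6])C1`

What happens to the barrier of this cycloaddition when the 3-nitrophenyl group on C8 is exchanged for a trifluoromethyl group?

Let us begin with the drawings, before any energy. The 3-nitrophenyl member runs as `O=[N+]([O-])c1cccc([C:8]([CH:1]=[C:4]=[O:10])=[O:9])c1.C1C[C:5](=[O:6])C1>>O=[N+]([O-])c1cccc([C:8]2=[CH:1][C:4](=[O:10])[O:6][C:5]3(CCC3)[O:9]2)c1`. The trifluoromethyl member runs as `FC(F)(F)[C:8]([CH:1]=[C:4]=[O:10])=[O:9].C1C[C:5](=[O:6])C1>>FC(F)(F)[C:8]1=[CH:1][C:4](=[O:10])[O:6][C:5]2(CCC2)[O:9]1`. In both, C8 carries the carbonyl oxygen O9 and is joined to C1, and C1 is joined in turn to the ketene carbon C4 with its oxygen O10. The partner is cyclobutanone, with C5 as its carbonyl carbon and O6 as its oxygen. Two bonds form: O9-C5 and C4-O6. The product as drawn holds a new six-membered ring with two oxygens in it. Along the way C8-C1 rises to a double bond, while O9-C8, C1-C4 and C5-O6 each drop to a single bond.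

Now the change itself. The varied group stands on C8, an atom that takes on no new partner. C8 is bonded to O9, which gets a new bond to C5, and C8 lies two bonds from C4.

From these structures one would expect the approach of O6 to C4 to set the barrier. The forecaster reasoned that any drain of electron density from the ketene framework would make C4 more electrophilic. The trifluoromethyl group should do this directly and strongly through induction, and it should give up no conjugation on the way to the transition state. The 3-nitrophenyl ring should pull at C8 more weakly through its meta nitro group, and it would have to give up part of its conjugation with the acyl carbonyl and the ketene. The forecaster concluded that the trifluoromethyl member would have the lower barrier, and it also guessed by how much.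

The level is ωB97M-V/def2-TZVP//B3LYP-D3(BJ)/def2-SVP in the gas phase and the energies are given in electronic energy, unless something else is named; a barrier is counted from the separated molecules. Concerning the order of the two members, the blind forecast that the trifluoromethyl member would have the lower barrier holds: the barrier in electronic energy above the separated molecules at ωB97M-V/def2-TZVP//B3LYP-D3(BJ)/def2-SVP in the gas phase for the trifluoromethyl member, 0.5 kcal/mol, is lower than that for the 3-nitrophenyl member, 2.4 kcal/mol. The blind forecast of 2.5 kcal/mol for the gap by which the trifluoromethyl member would lie below the other, both barriers taken in electronic energy above the separated molecules at ωB97M-V/def2-TZVP//B3LYP-D3(BJ)/def2-SVP in the gas phase, came out 0.6 kcal/mol too large, which counts as a hit. In the calculation, the barrier in electronic energy above the separated molecules at ωB97M-V/def2-TZVP//B3LYP-D3(BJ)/def2-SVP in the gas phase of the 3-nitrophenyl member lies 1.9 kcal/mol above that of the trifluoromethyl member.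

Now look at each transition state in turn. The varied group stands on C8, right next to O9. The bond to ask about next is O9-C5. The optimised structures show 2.27 Å for O9-C5 and 1.90 Å for C4-O6 at the transition state of the 3-nitrophenyl member, beside 2.27 Å for O9-C5 and 1.84 Å for C4-O6 at the transition state of the trifluoromethyl member. By bond order is meant the Wiberg bond order in the IAO basis, at B3LYP-D3(BJ)/def2-SVP. Set side by side, the two members are about the same in the O9-C5 distance, the share of its change in bond order that O9-C5 has made and the share of its change in bond order that C4-O6 has made, all at the transition state.

The remaining forming bond is C4-O6, the one to the ketene carbon. Here, C4-O6 at the transition state of the trifluoromethyl member, 1.84 Å, is shorter than that bond at the transition state of the 3-nitrophenyl member, 1.90 Å. Within each member, C4-O6 is further along than O9-C5 at the transition state of the 3-nitrophenyl member, and C4-O6 is further along than O9-C5 at the transition state of the trifluoromethyl member. As to where each sits on the path, the transition state is early in both members.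

For the end of the step, the reaction energy in electronic energy between the separate, relaxed molecules of the two sides at ωB97M-V/def2-TZVP//B3LYP-D3(BJ)/def2-SVP in the gas phase for the trifluoromethyl member, -29.1 kcal/mol, and that for the 3-nitrophenyl member, -29.0 kcal/mol, are about the same. Finally, the barrier in electronic energy above the separated molecules at B3LYP-D3(BJ)/def2-SVP in the gas phase for the 3-nitrophenyl member, -2.8 kcal/mol, is higher than that for the trifluoromethyl member, -4.7 kcal/mol.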